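`CCC[C@H:5]1[CH2:7][C:8](=O)[O:6]1>>CCC[CH:5]=[O:6].O=[C:8]=[CH2:7]`

`O=[C:8]1[CH2:7][C@H:5](c2ccc(C(F)(F)F)cc2)[O:6]1>>O=[C:8]=[CH2:7].FC(F)(F)c1ccc([CH:5]=[O:6])cc1`

The two reactions drawn here belong to one class: read from left to right, each is a [2+2] cycloreversion of a beta-lactone to a ketene and a carbonyl compound.

The same ring opens in both reactions, and the same two bonds break. Each reactant is a four-membered ring of three carbons and one oxygen. C8 is the carbonyl carbon of the lactone: it bears an oxygen outside the ring and is bonded to the ring oxygen O6 and to the methylene carbon C7. C5 is bonded to C7 and to O6, and it bears one hydrogen. C7-C5 and O6-C8 break in the same step, and no bond forms between atoms that were unbonded in the reactant. C7-C8 rises to a double bond, and C5-O6 rises to a double bond. C7 and C8 leave as ketene, with the carbonyl oxygen still on C8, and C5 and O6 become the carbonyl group of an aldehyde.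

The one group that is changed is the substituent on C5, which stands directly on a reacting atom and stays bonded to it from reactant to product. In the propyl member it is a straight chain of three carbons. In the 4-(trifluoromethyl)phenyl member it is a benzene ring attached to C5 through one ring carbon, with a trifluoromethyl group para to that attachment. The propyl member yields ketene and butanal. The 4-(trifluoromethyl)phenyl member yields ketene and the benzaldehyde with a trifluoromethyl group para to its aldehyde carbon.

Each structure is optimised at B3LYP-D3(BJ)/def2-SVP, and the harmonic frequencies are computed on it at the same level; at 1.0 kcal/mol or less a gap counts as too close to call; the barriers are given at B3LYP-D3(BJ)/def2-SVP, in the gas phase, all of them; both members' barriers are counted from the reactant at its lowest located minimum; zero-point-corrected means that the zero-point energy of the harmonic vibrations is added to the electronic energy.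

In electronic energy, the propyl member has a barrier of 54.1 kcal/mol and the 4-(trifluoromethyl)phenyl member one of 46.9 kcal/mol; between the two lies a gap of 7.2 kcal/mol, the 4-(trifluoromethyl)phenyl member being the lower.

For the propyl member the barrier in the zero-point-corrected energy is 50.8 kcal/mol, for the 4-(trifluoromethyl)phenyl member it is 44.1 kcal/mol, a gap of 6.7 kcal/mol with the 4-(trifluoromethyl)phenyl member as the lower.

The barriers move by -3.3 kcal/mol for the propyl member and by -2.8 kcal/mol for the 4-(trifluoromethyl)phenyl member between electronic energy and the zero-point-corrected energy; the gap between the two, counted as the 4-(trifluoromethyl)phenyl member's barrier less the propyl member's, changes from -7.2 kcal/mol to -6.7 kcal/mol, by 0.5 kcal/mol.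

Over 170 counted pairs, made of 138 reactions of this class, by size, the median move is 3.0 kcal/mol for a barrier and 0.2 kcal/mol for a gap, and eight gaps of ten move by 0.5 kcal/mol or less; of the 129 pairs whose gap is called in electronic energy, the order in the zero-point-corrected energy is the same in 124, the reverse in none and too close to call in 5; this pair is among those counted.

Turning to a further pair of the class, the gap in the zero-point-corrected energy is estimated as the gap in electronic energy, plus or minus 0.5 kcal/mol in eight cases of ten; the barriers themselves move at least twice as far: 3.0 kcal/mol in the median against 0.2 kcal/mol; none of these numbers says how accurate the harmonic treatment is.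

This pair's gap moves by 0.5 kcal/mol, within the allowance of 0.5 kcal/mol; the order of the two holds, with the 4-(trifluoromethyl)phenyl member the lower in electronic energy as in the zero-point-corrected energy.

How often such an estimate holds was counted on some computed cases of the class; for further cases it may hold less often.

On the same geometries the more reliable ωB97M-V/def2-TZVP gives electronic barriers of 57.8 kcal/mol for the propyl member and 54.2 kcal/mol for the 4-(trifluoromethyl)phenyl member.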